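The bonds to be made and broken are named by their atom labels in the reaction as drawn: `C/[N:5]=[N+:8](\C)[N-:3]c1c(F)c(F)c(F)c(F)c1F.Cl[C:9]#[CH:1]>>C[N:5]1[N:8](C)[N:3](c2c(F)c(F)c(F)c(F)c2F)[C:9](Cl)=[CH:1]1`. As drawn, from left to right, this step is a 1,3-dipolar cycloaddition of an azimine to an alkyne.

N5-C1 and N3-C9 are the two bonds that form. N5-N8 drops to a single bond, and C1-C9 drops to a double bond. N8-N3 is drawn as a single bond in the reactant and in the product alike. Nowhere in the drawing does a bond break outright.

The azimine `C/[N:5]=[N+:8](\C)[N-:3]c1c(F)c(F)c(F)c(F)c1F` is a chain of three nitrogen atoms. N5 stands at one end and bears a methyl group, and its double bond runs to N8. N8 is the middle atom, carries the formal positive charge and bears the second methyl group. N3 stands at the other end, carries the formal negative charge and bears the pentafluorophenyl group, a benzene ring with a fluorine atom on each of the five carbons beyond the one joined to N3. The alkyne `[CH:1]#[C:9]Cl` has its triple bond at the end of the molecule: C9 bears a chlorine atom and C1 bears a hydrogen atom.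

The pairing of the ends is fixed by the drawing: the methyl-bearing N5 is joined to the hydrogen-bearing C1, and the aryl-bearing N3 to the chlorine-bearing C9. The product `C[N:5]1[CH:1]=[C:9](Cl)[N:3](c2c(F)c(F)c(F)c(F)c2F)[N:8]1C` holds a new five-membered ring of N5, N8, N3, C9 and C1, with the chlorine atom on C9 next to the pentafluorophenyl group on N3.

Electronic energies in the gas phase, barriers from the separated molecules; both levels on geometries from B3LYP-D3(BJ)/def2-SVP. The barrier of this step: 12.5 kcal/mol at B3LYP-D3(BJ)/def2-SVP; 17.7 kcal/mol at B3LYP-D3(BJ)/def2-TZVP; the move, +5.2 kcal/mol. For that change the class's median is +5.2 kcal/mol over 255 steps computed alike; eight of ten lie between +3.7 kcal/mol and +6.3 kcal/mol; this step lies inside that span. For a next step of this class computed alike: add the class's median to the barrier at B3LYP-D3(BJ)/def2-SVP and allow for 1.5 kcal/mol: so near the sum came to the barrier at B3LYP-D3(BJ)/def2-TZVP in eight of ten or more of these steps. Tried on this step: 17.7 kcal/mol expected, 17.7 kcal/mol found at B3LYP-D3(BJ)/def2-TZVP: off by 0.0 kcal/mol, inside the allowance.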